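`c1cc(-c2cn[c:3]([N:8]=[N+:2]=[N-:9])[n:4]c2)ccn1`

Let us begin with what you can read off the drawing. The reacting part of this molecule is a chain of three nitrogen atoms, N8, N2 and N9, hanging on C3. N2 carries a formal plus charge and N9 a formal minus charge. C3 itself belongs to a six-membered ring with two nitrogen atoms, and both ring neighbours of C3 are those nitrogen atoms. One of them is N4, the one that matters here. The ring carbon opposite C3 carries a second six-membered ring, which holds one nitrogen atom and stands away from the reacting atoms.

Here is the step as drawn: `c1cc(-c2cn[c:3]([N:8]=[N+:2]=[N-:9])[n:4]c2)ccn1>>c1cc(-c2cn[c:3]3[n:8][n:2][n:9][n:4]3c2)ccn1`.

The step drawn here, read from left to right, is an azide-tetrazole ring closure.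

Compare the two sides. The product has a five-membered ring of four nitrogen atoms and one carbon atom, fused to the six-membered ring that held the chain. What closes that ring? N4-N9 forms, so the end of the chain joins the ring nitrogen. No bond breaks in the drawing, and the two formal charges are gone on the right. C3-N8 and N2-N9 also stand among the bonds that change in the calculation.

That leaves you with some open questions. Does the path run in one stage or in several? Where on it does the transition state lie? How high is the barrier? And where does the product end stand against the reactant end?

We need two conventions for the walk. The level is B3LYP-D3(BJ)/def2-SVP in the gas phase and the energies are given in electronic energy, unless something else is named; a barrier is counted from the minimum at the reactant end of the path. For the bonds, the bond orders are of Wiberg's kind, in the IAO basis.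

Take the shape of the path. The path runs in one stage.

Now, where is the top? The transition state lies at 49% of the stretch of the path in which the bonds change.

Look there at the gap between N4 and N9, the two atoms that have to meet. 49% into the stretch of the path in which the bonds change, the electronic energy at B3LYP-D3(BJ)/def2-SVP in the gas phase stands at 25.1 kcal/mol above the minimum at the reactant end of the path; N4-N9 is 1.93 Å long (bond order 0.48).

How high is that, counted as a barrier? The climb comes out as a barrier of 25.1 kcal/mol in electronic energy above the minimum at the reactant end of the path at B3LYP-D3(BJ)/def2-SVP in the gas phase. Beside it stands a barrier of 24.3 kcal/mol in electronic energy above the minimum at the reactant end of the path at ωB97M-V/def2-TZVP//B3LYP-D3(BJ)/def2-SVP in the gas phase.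

How far have the bond changes come at the top? Judged by how far the bond changes have come, the transition state is early.

Stay with the new bond for a moment and ask where along the stretch it passes the midpoint of its change. N4-N9 reaches half of its change at 59% of the stretch of the path in which the bonds change.

Now go on to the closing part of the stretch and look at N4 and N9 once more.

97% into the stretch of the path in which the bonds change, the electronic energy at B3LYP-D3(BJ)/def2-SVP in the gas phase stands at 11.7 kcal/mol above the minimum at the reactant end of the path; N4-N9 is 1.44 Å long (bond order 1.09). The point at 97% of that stretch is not the path's end: its energy stands 4.8 kcal/mol above the minimum at the product end of the path. The calculation gives a reaction energy of 6.9 kcal/mol in electronic energy between the minima at the two ends of the path at B3LYP-D3(BJ)/def2-SVP in the gas phase.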